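`C[S@@:8](=O)[O:4][CH2:2][C:6]#[C:9]c1cccc(Cl)c1>>C[S@@:8](=O)(=[O:4])[C:9](c1cccc(Cl)c1)=[C:6]=[CH2:2]`

`C[S@:8](=O)[O:4][CH2:2][C:6]#[C:9]C1CC1>>C[S@:8](=O)(=[O:4])[C:9](C1CC1)=[C:6]=[CH2:2]`

Read from left to right, both reactions drawn here are of one class: each is a [2,3] rearrangement of a propargyl sulfinate to an allenyl sulfone.

The single change between the two structures is the group on C9: the 3-chlorophenyl member carries a benzene ring with a chlorine meta to the point of attachment, and the cyclopropyl member carries a three-membered carbon ring. Each starting molecule is a sulfinate ester. Its sulfur, S8, bears a methyl group and a doubly bonded oxygen, and its third bond runs to O4. O4 is joined to the methylene carbon C2, C2 to the alkyne carbon C6, and C6 by a triple bond to C9, the other alkyne carbon. In both reactions the new bond C9-S8 forms and C2-O4 breaks. As drawn, O4-S8 rises to a double bond, C6-C2 rises to a double bond, and C9-C6 goes from a triple to a double bond. The changed group sits directly on C9, an atom that gains a bond. The products are allenyl sulfones. Their three-carbon allene chain runs from the methylene end C2 through C6 to C9, and C9 carries both the changed group and the sulfur. That sulfur now holds the methyl group and two doubly bonded oxygens.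

For either member a barrier is the height above the reactant at its lowest located minimum; the numbers compared are electronic energies in the gas phase; gaps of 1.0 kcal/mol or less are left uncalled; both levels use one set of geometries, optimised at B3LYP-D3(BJ)/def2-SVP. For the 3-chlorophenyl member the barrier at M06-2X/def2-TZVP is 31.7 kcal/mol, for the cyclopropyl member it is 36.9 kcal/mol: the 3-chlorophenyl member has the lower barrier, by 5.2 kcal/mol. The barriers at ωB97M-V/def2-TZVP are 27.9 kcal/mol for the 3-chlorophenyl member and 34.3 kcal/mol for the cyclopropyl member, a gap of 6.4 kcal/mol with the 3-chlorophenyl member as the lower. With the change of level the 3-chlorophenyl member's barrier moves by -3.8 kcal/mol and the cyclopropyl member's by -2.6 kcal/mol; the gap between the two, counted as the cyclopropyl member's barrier less the 3-chlorophenyl member's, changes from +5.2 kcal/mol to +6.4 kcal/mol, by 1.2 kcal/mol. With 39 pairs of 33 reactions of this class counted, the same change of level moves a barrier by 2.6 kcal/mol in the median and a pair's gap by 0.2 kcal/mol, sizes without sign; eight of ten gaps move by 0.8 kcal/mol or less; counted over the 16 pairs whose gap is called at M06-2X/def2-TZVP: the same order at ωB97M-V/def2-TZVP in 13, the other order in none, too close to call in 3; the count takes in this pair too. With a further pair of the class in view, the gap at M06-2X/def2-TZVP carries over to ωB97M-V/def2-TZVP as it is, within 0.8 kcal/mol in eight cases of ten; a single barrier is another matter: its median move, 2.6 kcal/mol, is at least twice the gap's, 0.2 kcal/mol; none of these numbers says how accurate either level is. The gap of this pair moves by 1.2 kcal/mol, which lies beyond the 0.8 kcal/mol that covers eight cases of ten; the order of the two holds, with the 3-chlorophenyl member the lower at M06-2X/def2-TZVP as at ωB97M-V/def2-TZVP.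

How often such an estimate holds was counted on some computed cases of the class; for further cases it may hold less often.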